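The question is how high the barrier is for the step `c1cc(NC(/C=C/c2ccc(cc2)CCCCC)=O)c2O[C@@H](COc2c1)[C@@:3](OC)([NH2+:5]CCC)[O-:2].[O:6]=[c:7]1[nH:4]cccc1>>O1[C@H]([C@@:3]([OH:2])(OC)[NH:5]CCC)COc2c1c(ccc2)NC(/C=C/c1ccc(cc1)CCCCC)=O.[OH:6][c:7]1[n:4]cccc1`, and how long the changing bonds are at its transition state.

The forecaster could see the structures, the bonds that change, the level, the medium and what was asked. It could see no number of the calculation. In the substrate, C3 bears O2 with a formal negative charge, N5 with a formal positive charge, and a methoxy group; H5 is one of the hydrogens on N5. In the pyridone, N4 bears H4 and C7 bears O6 as a carbonyl oxygen. Across the two molecules O2-H4 and H5-O6 form, while N5-H5 and N4-H4 break. In the products O2 is a hydroxyl oxygen on C3, N5 is a neutral nitrogen, and O6 is a hydroxyl oxygen on C7 of a pyridine ring. The drawing shows a proton relay through 2-pyridone which converts a zwitterionic tetrahedral adduct into the neutral form.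

The forecaster reasoned that separated charges on nearby atoms would cost a great deal of energy in the gas phase. It expected their neutralisation to release much energy and to outweigh the price of the hydroxypyridine tautomer. The forecaster argued that strong contacts through the two protons would be all that held the reactants in their well. It expected those contacts to be short and the heavy atoms to need little reorganisation. The forecaster inferred its figure for the barrier from these points.

For the lengths, the forecaster thought that O2 would be the strongest base present and would pull H4 off N4. It reasoned that the pyridone ring would then gain anionic character and draw H5 onto O6. The forecaster assumed that N4-H4 would be stretched in the reactants by its strong contact. It expected that bond to be clearly lengthened but unbroken at the transition state. H5 should stay closer to N5 there. The forecaster expected the H5-O6 contact to be long, and it thought the acidity of the ammonium proton would shorten that contact below a normal distance.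

The measure is gas-phase electronic energy, from the reactant-side minimum; in that minimum the molecules lie together as one complex. A neural network potential named OrbMol v2 supplied structures and energies. The Wiberg bond orders come from GFN2-xTB.

The step as drawn has a -6.5 kcal/mol reaction energy, from start to end of the path, the products staying together as one complex. For the climb itself the computation gives a barrier of 4.0 kcal/mol. The blind guess of 3.0 kcal/mol for the barrier lay 1.0 kcal/mol too low. The start is one located arrangement of the partners, in one conformer, which need not be the lowest.

The bonds to hydrogen come next. In the products O2 holds the former H4 with O2-H4 at 0.99 Å at the product end. The saddle point has O2-H4 measuring 1.18 Å in the transition structure and a bond order of 0.46 for O2-H4. In the reactants N5 holds H5 with an N5-H5 separation of 1.04 Å at the path's reactant end. The saddle point shows N5-H5 at 1.13 Å at the saddle and a bond order of 0.64 for N5-H5. The heavy atoms around these protons have a bond order of 1.13 for C3-O2, a bond order of 0.87 for C3-N5 and a bond order of 1.38 for O6-C7.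

On the pyridone nitrogen, the reactants hold H4 with an N4-H4 length of 1.05 Å at the reactant end of the path. The computed saddle point shows a bond order of 0.41 for N4-H4 at the saddle point and an N4-H4 distance of 1.30 Å in the transition state. The forecast of 1.25 Å for N4-H4 ended up 0.05 Å too short.

The remaining bond is the one to O6. In the products it has H5-O6 measuring 0.99 Å at the end of the path. The computed saddle point shows a bond order of 0.24 for H5-O6 at the saddle point and an H5-O6 distance of 1.42 Å in the transition structure. The guess of 1.40 Å for H5-O6 proved 0.02 Å too short. The potential approximates ωB97M-V with def2-TZVPD. The energy of the saddle point was lowered by three tenths of a kcal/mol, a shift fitted to DFT on like steps. Zero-point energy is missing from the electronic energies, and a hydrogen moves in this step.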